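How far apart do the two barrier figures of this step lie, and what margin goes with a further step of its class?

Start with the drawing, which holds the whole step: `C[S@:7]([CH2:2][CH3:3])=[N:8]S(=O)(=O)c1ccccc1>>[CH2:3]=[CH2:2].C[S:7][NH:8]S(=O)(=O)c1ccccc1`. S7 carries a methyl group, an ethyl chain bound through C2, and N8 by a double bond. N8 bears a benzenesulfonyl group: a sulfonyl sulfur with two oxygens and a phenyl ring. C2 is the methylene group on S7, and C3 is the methyl end of the chain, bearing H3. Beyond S7 on C2, the two chain carbons bear only hydrogens and each other. The drawing shows no formal charge on S7 or N8.

As drawn, from left to right, this step is a syn elimination of a sulfilimine over five centres, the nitrogen taking the beta hydrogen, giving an alkene and a sulfenamide.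

Two bonds break, H3-C3 and C2-S7, and one forms, H3-N8. C3-C2 rises to a double bond, and these two carbons leave as ethene. In the sulfenamide, S7 bears the methyl group and is drawn with a single bond to N8, and N8 bears the former H3 beside the sulfonyl group.

The two barriers told here count from the reactant at its lowest located minimum; in this class one molecule passes through the saddle point; all at B3LYP-D3(BJ)/def2-SVP in the gas phase, the geometries and harmonic frequencies too. Vibrations keep half a quantum each even at absolute zero: the zero-point energy; its change on the way to the saddle point goes into the barrier. This step's barrier goes from 22.8 kcal/mol in electronic energy to 19.2 kcal/mol with zero-point energy: by -3.6 kcal/mol. 95 steps counted for the class: a median correction of -3.7 kcal/mol, four in five between -3.9 kcal/mol and -3.5 kcal/mol; this step's correction lies inside that range. For a further step of the class: its electronic barrier less 3.7 kcal/mol, margin 0.2 kcal/mol: enough in at least four of five counted steps. For this step the median correction gives 19.1 kcal/mol, the computed barrier 19.2 kcal/mol: a gap of 0.1 kcal/mol, inside the margin. B3LYP-D3(BJ)/def2-SVP puts this step's electronic barrier too low: on the same geometries ωB97M-V/def2-TZVP gives 34.3 kcal/mol.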